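`CC(=O)N(C)[CH2:7][CH2:9][S@:3](C)=[O:2]`

A: Start with what sits on the reacting atoms. S3 carries a methyl group, the oxygen O2 by a double bond, and the methylene carbon C9. C9 is bonded to C7, a second methylene carbon, and C7 is bonded to an amide nitrogen. That nitrogen also bears a methyl group and an acetyl group. H7 is one of the two hydrogens on C7.

B: So S3 and C7 are both neighbours of C9, and O2 sits on S3. What is drawn to happen among these atoms?

A: The step as drawn is `CC(=O)N(C)[CH2:7][CH2:9][S@:3](C)=[O:2]>>CC(=O)N(C)[CH:7]=[CH2:9].C[S:3][OH:2]`.

B: The step drawn here, read from left to right, is a sulfoxide syn elimination.

A: Then read the bonds off the drawing. H7-O2 forms, H7-C7 breaks and C9-S3 breaks. C7-C9 rises to a double bond, so the left fragment comes away as a vinyl group on the amide nitrogen. On the other side, S3 keeps its methyl group and O2, S3-O2 drops to a single bond, and O2 now carries the former H7.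

B: And the rest of the molecule?

A: The nitrogen keeps its methyl and acetyl groups on both sides of the arrow. S3 is drawn as a stereocentre on the left and has no stereo mark on the right.

B: Which conventions apply to the energies and bond orders on this path?

A: Unless something else is named, an energy here is an electronic energy at B3LYP-D3(BJ)/def2-SVP in the gas phase, and a barrier is counted from the minimum at the reactant end of the path. Bond orders are Wiberg bond orders in the IAO basis and charges are IAO charges. Now walk the path from the reactant end. Take H7 with its partners C7 and O2, and S3 with C9: at 50% of the stretch of the path in which the bonds change the electronic energy at B3LYP-D3(BJ)/def2-SVP in the gas phase is 25.0 kcal/mol above the minimum at the reactant end of the path, with H7-O2 at 1.46 Å (bond order 0.24), H7-C7 at 1.19 Å (0.65), C9-S3 at 2.41 Å (0.52).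

B: Where does the transition state lie?

A: The transition state lies at 56% of the stretch of the path in which the bonds change.

B: How high is the barrier there?

A: The calculation finds a barrier in electronic energy above the minimum at the reactant end of the path at B3LYP-D3(BJ)/def2-SVP in the gas phase that comes to 26.6 kcal/mol. Beside it stands a barrier in electronic energy above the minimum at the reactant end of the path at ωB97M-V/def2-TZVP//B3LYP-D3(BJ)/def2-SVP in the gas phase that comes to 40.0 kcal/mol.

B: How far have the bonds changed at the transition state?

A: The three forming and breaking bonds have made 51% of their change in bond order at the transition state, on average: by that measure (under 40% early, over 60% late) it is central; where it lies on the way, in per cent of the stretch, is another measure. Along the path the bonds change in one stage.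

B: What do the bonds at H7 and S3 look like further along the path?

A: At 74% of the stretch of the path in which the bonds change the electronic energy at B3LYP-D3(BJ)/def2-SVP in the gas phase is 16.8 kcal/mol above the minimum at the reactant end of the path, with H7-O2 at 1.00 Å (bond order 0.74), H7-C7 at 1.74 Å (0.12), C9-S3 at 2.53 Å (0.17). The point at 74% of that stretch is not the path's end: its energy stands 18.5 kcal/mol above the minimum at the product end of the path. The step has a reaction energy of -1.7 kcal/mol in electronic energy between the minima at the two ends of the path at B3LYP-D3(BJ)/def2-SVP in the gas phase. The def2-SVP basis is too small for the bonds of oxidised sulfur. This step's reaction energy is better taken from ωB97M-V/def2-TZVP, which on the same geometries gives +9.0 kcal/mol. In electronic energy the step is therefore uphill, not downhill.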